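The question is which bonds change in the step `C[C:8]#[N+:9][O-:7].C[C:3](C)=[N:6]CC#N>>C[C:8]1=[N:9][O:7][C:3](C)(C)[N:6]1CC#N` and how high its barrier is. A methyl group sits on C8 of `C[C:8]#[N+:9][O-:7]`. C8 is joined by a triple bond to N9, which carries a formal positive charge, and N9 bears O7, which carries a formal negative charge. In `C[C:3](C)=[N:6]CC#N`, two methyl groups sit on C3, and C3 is joined by a double bond to N6. N6 bears a methylene group, and that methylene group bears a cyano group, which is drawn unchanged on both sides of the reaction.

The step drawn here, read from left to right, is a 1,3-dipolar cycloaddition of a nitrile oxide to an imine.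

The chain C8, N9, O7 has three atoms, with C8 and O7 as its ends. The double bond of the imine has C3 and N6 as its ends. These four end atoms are joined crosswise: C8 bonds to N6, and O7 bonds to C3. Two bonds form in this way, C8-N6 and O7-C3. In the same step, C8-N9 drops from a triple to a double bond, and N6-C3 drops to a single bond. N9-O7 is drawn as a single bond on both sides.

The product holds a new five-membered ring made of C8, N9, O7, C3 and N6. In it, C8 bears its methyl group, the double bond to N9 and the new bond to N6. C3 is a saturated carbon bearing both methyl groups, O7 and N6. N6 keeps its methylene group with the cyano group, and the product as drawn carries no formal charges.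

Electronic energies in the gas phase, barriers from the separated molecules; both levels on geometries from B3LYP-D3(BJ)/def2-SVP. This step's barrier reads 7.1 kcal/mol at B3LYP-D3(BJ)/def2-SVP and 10.8 kcal/mol at B3LYP-D3(BJ)/def2-TZVP, a move by +3.7 kcal/mol. Of its class 66 steps are computed alike: for them that move has a median of +3.1 kcal/mol, and eight of ten lie between +2.1 kcal/mol and +4.2 kcal/mol: this step lies inside that span. For a next step of this class computed alike: add the class's median to the barrier at B3LYP-D3(BJ)/def2-SVP and allow for 1.1 kcal/mol: in eight of ten or more of these steps the sum lay that near the barrier at B3LYP-D3(BJ)/def2-TZVP. This step's own sum, 10.2 kcal/mol, misses its barrier at B3LYP-D3(BJ)/def2-TZVP by 0.6 kcal/mol: within the allowance; taken as it is, the barrier at B3LYP-D3(BJ)/def2-SVP misses that at B3LYP-D3(BJ)/def2-TZVP by 3.7 kcal/mol; this step is one of the 66 steps counted.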